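The ring in which the bonds change is the six-membered ring of the sultine `O=[S@@:4]1[CH2:8][CH:5]=[CH:6][C@@H:2](c2cccc(Cl)c2)[O:7]1`, which runs S4, C8, C5, C6, C2, O7 and back to S4. The step as drawn is `O=[S@@:4]1[CH2:8][CH:5]=[CH:6][C@@H:2](c2cccc(Cl)c2)[O:7]1>>O=[S:4]=[O:7].Clc1cccc(/[CH:2]=[CH:6]\[CH:5]=[CH2:8])c1`. As drawn, from left to right, this step is a retro-hetero-Diels-Alder loss of sulfur dioxide from a sultine to a diene. S4 carries an exocyclic oxygen by a double bond and has single bonds to C8 and O7. C8 is a methylene carbon attached to C5. C5 and C6 each carry one hydrogen and share the double bond of the ring. C2 carries one hydrogen and a phenyl ring with chlorine in the meta position, and stands between C6 and O7. S4 and C2 are both stereocentres as drawn. Two bonds break, C8-S4 and C2-O7, and the ring opens. C5-C6 drops to a single bond, while C8-C5, C6-C2 and O7-S4 each rise to a double bond. One product is sulfur dioxide `O=[S:4]=[O:7]`, in which S4 now bears O7 and the former exocyclic oxygen as two doubly bonded oxygens. The other is the diene `[CH2:8]=[CH:5]/[CH:6]=[CH:2]\c1cccc(Cl)c1`, a four-carbon chain with a terminal methylene at C8 and the chlorophenyl group at C2, its C6-C2 double bond drawn with C5 and the aryl group cis. One level throughout, B3LYP-D3(BJ)/def2-SVP, geometries and harmonic frequencies included; 298.15 K, an ideal gas at 1 atm; in this class one molecule passes through the saddle point; each barrier is taken from the reactant at its lowest located minimum. The path computed for this step runs through the endo saddle point. The Gibbs free energy of activation is the electronic barrier plus the changes in zero-point energy and thermal enthalpy, plus the entropy term, which is minus the temperature times the change in entropy. For this step the calculation gives 20.4 kcal/mol in electronic energy and 19.4 kcal/mol in free energy: its correction is -1.0 kcal/mol. 324 steps of the class are counted: their median correction is -1.9 kcal/mol, and four of five run from -2.3 kcal/mol to -1.2 kcal/mol; this step's correction lies over that range. Taking 1.9 kcal/mol off the electronic barrier of each of these steps gave the one in free energy to within 0.7 kcal/mol in at least four cases in five: the margin to keep. Here: 18.5 kcal/mol with the median correction, 19.4 kcal/mol by the calculation: 0.9 kcal/mol apart, outside the margin.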